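`O1[C@H](C[C@@H]([C@H]1CO)O)n1c2[n:9]cncc2cc1C.[CH3:8][Br:7]`

A: Two bonds are at stake, N9-C8 and C8-Br7, in `O1[C@H](C[C@@H]([C@H]1CO)O)n1c2[n:9]cncc2cc1C.[CH3:8][Br:7]>>c12[n+:9]([CH3:8])cncc1cc(n2[C@@H]1O[C@H](CO)[C@@H](O)C1)C.[Br-:7]`

B: Which way does each one go?

A: N9-C8 forms and C8-Br7 breaks. In the substrate N9 is a ring nitrogen with no substituent and no formal charge; in the product it bears C8 and a formal positive charge, and Br7 stands alone as bromide. The step is a substitution of halide by a pyridine-type nitrogen.

B: Then what is open? What is the barrier, does that number stay put when the kind of energy changes, and from what zero is it counted?

A: For all that comes next, the measure is gas-phase electronic energy, from the separate molecules, where nothing else is named. A neural network potential named OrbMol v2 yielded structures and energies. The step carries a 30.4 kcal/mol barrier above the separate molecules, in electronic energy. The barrier comes from a single starting conformer.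

B: And with the thermal terms brought in?

A: In free energy (low modes treated after Grimme, 298 K, 1 atm), the barrier counted from the isolated molecules is 13.0 kcal/mol higher than in electronic energy. That places the step at a 43.4 kcal/mol barrier above the isolated molecules, in free energy.

B: What does the treatment of the low modes do?

A: After Grimme, each vibration receives an entropy between that of a harmonic oscillator and that of a free rotor, the softer the vibration the closer to the rotor, while zero-point energy and enthalpy stay harmonic.

B: Now the zero. The two partners can be taken apart or in contact with each other. What does the second choice give?

A: The saddle point then stands at a 35.9 kcal/mol barrier above the partners' complex, in electronic energy. From the complex of both partners the electronic barrier is 5.5 kcal/mol higher than from the isolated molecules.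

B: And the free energy on that zero?

A: There the step shows a 37.2 kcal/mol barrier above the complex of the two partners, in free energy. The potential stands in for ωB97M-V with def2-TZVPD.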